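Start with what is drawn. The reactant `C/[N:1]=[CH:2]/[CH:6]=[C:3]=N` is an open chain. N1 carries a methyl group and is double-bonded to C2, which bears one hydrogen. C2 is singly bonded to C6, also a carbon with one hydrogen, and C6 is double-bonded to C3. C3 has no hydrogen and carries a second double bond, to a terminal nitrogen with a hydrogen on it. The product `C[N:1]1[CH:6]2[C:3](=N)[CH:2]12` is a bicycle of two fused three-membered rings. One ring holds the methyl-bearing nitrogen and two carbons, the other holds three carbons, and the exocyclic imine group stays on C3. To get there, C2-C3 forms and C6-N1 forms. C2-N1 drops to a single bond, and C6-C3 drops to a single bond as well. The link between C2 and C6 is drawn single on both sides and ends up shared by the two rings.

What would one expect from these drawings alone? The forecaster reasoned that a four-electron closure of this kind could not keep good overlap for both new bonds at once. It expected a strongly distorted transition state and therefore a costly climb. The forecaster thought that C2-C3 could start with some sensible polarity, with the central cumulene carbon adding to the imine carbon, but was mistaken about the polarity, as both carbons are electrophilic. It reasoned that C6-N1 would pair a lone-pair nitrogen with the electron-rich end of the cumulene, so that this bond should come second. From that uneven timing the forecaster inferred that the path would run in two stages through its single transition state. The forecaster judged that the cage product should lie high in energy, so the transition state should come late and look like the bicycle.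

Now to the computed path, with two conventions set down beforehand. On energies, barriers are counted from the minimum at the reactant end of the path; unless something else is named they are given in electronic energy, in the gas phase, at B3LYP-D3(BJ)/def2-SVP. On bonding, by bond order is meant the Wiberg bond order in the IAO basis, by charge the IAO charge.

The place to look is the top of the path, at the two new contacts across the chain: 62% into the stretch of the path in which the bonds change, the electronic energy at B3LYP-D3(BJ)/def2-SVP in the gas phase stands at 78.6 kcal/mol above the minimum at the reactant end of the path; C2-C3 is 1.55 Å long (bond order 0.79), C6-N1 is 2.07 Å long (0.52). This is the saddle point itself, and the calculation gives a 78.6 kcal/mol barrier in electronic energy above the minimum at the reactant end of the path at B3LYP-D3(BJ)/def2-SVP in the gas phase. A single-point energy on the same geometry returns a 78.7 kcal/mol barrier in electronic energy above the minimum at the reactant end of the path at ωB97M-V/def2-TZVP//B3LYP-D3(BJ)/def2-SVP in the gas phase. As for the height, the blind forecast of 62.0 kcal/mol for the barrier in electronic energy above the minimum at the reactant end of the path at B3LYP-D3(BJ)/def2-SVP in the gas phase came out 16.6 kcal/mol too low.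

Where along the bond changes does this top sit? The blind forecast that the transition state would be late holds: judged by how far the bond changes have come, the transition state is late.

Next, look at the product end and at the two bonds that close the three-membered rings: 100% into the stretch of the path in which the bonds change, the electronic energy at B3LYP-D3(BJ)/def2-SVP in the gas phase stands at 61.4 kcal/mol above the minimum at the reactant end of the path; C2-C3 is 1.45 Å long (bond order 0.99), C6-N1 is 1.58 Å long (0.90).

Do the two new bonds take turns? C2-C3 reaches half of its change at 42% of the stretch of the path in which the bonds change, and C6-N1 reaches half of its change at 60% of that stretch. On the sequence, the blind forecast that C2-C3 would change before C6-N1 along the path has the numbers leaning its way: they put C2-C3 ahead, though not by enough on every measure for a firm call.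

That leaves the shape of the path as a whole. The forecast that the path would run in two stages does not hold: the path runs in one stage.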